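A: `C=C(N([OH:4])[CH:10]=[CH2:6])[NH:8]C>>C=C1N([O-:4])[C@@H:10]([CH3:6])[N@H+:8]1C` Here N8-C10 forms, C6-H4 forms, O4-H4 breaks, and C10-C6 drops to a single bond. Call it the first reaction. `CC(=O)[C:13]1=[N:3][C:5](=O)[O:2]C1>>CC(=O)[C:13]1([N:3]=[C:5]=O)C[O:2]1` There C13-O2 forms, C5-O2 breaks, C13-N3 drops to a single bond, and C5-N3 rises to a double bond. Call it the second reaction.

B: Start with the nitrogen that bears O4 and name its three groups.

A: The reactant `C=C(N([OH:4])[CH:10]=[CH2:6])[NH:8]C` is an open chain. Its central nitrogen bears the hydroxyl group of O4 and H4, the vinyl group of C10 and C6, and a carbon that carries both a terminal methylene group and the methylamino nitrogen N8. N8 holds one hydrogen and one methyl group.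

B: C10 is the inner carbon of the vinyl group, C6 the outer one.

A: Yes. C10 is joined to the central nitrogen and has one hydrogen; C6 is the chain end with two hydrogens. Between N8 and C10 stand two atoms, the methylene-bearing carbon and the central nitrogen. The product `C=C1N([O-:4])[C@@H:10]([CH3:6])[N@H+:8]1C` has a ring of four atoms: that carbon, the central nitrogen, C10 and N8.

B: Name what H4 leaves at O4 and what it makes of C6.

A: O4 stays bonded to the ring nitrogen and is drawn with a formal negative charge. C6 takes H4 and becomes a methyl group on C10. N8 keeps its hydrogen and its methyl group, has four bonds in the product, and is drawn with a formal positive charge. The methylene group on the ring carbon is drawn alike on both sides, and C10 and N8 are drawn with defined configuration.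

B: Turn to the ring that holds C13 and O2.

A: The reactant `CC(=O)[C:13]1=[N:3][C:5](=O)[O:2]C1` is a ring of five atoms: C13, N3, C5, O2 and a methylene carbon that links O2 to C13. C13 carries an acetyl group outside the ring and is double-bonded to N3. C5 is a carbonyl carbon set between N3 and O2.

B: O2 has two ring neighbours, C5 and the methylene carbon. Say which one it keeps.

A: It keeps the methylene carbon. O2 leaves C5 and binds C13, and the product `CC(=O)[C:13]1([N:3]=[C:5]=O)C[O:2]1` has a ring of three atoms: C13, the methylene carbon and O2. N3 remains on C13 by a single bond and stands outside that ring. N3, C5 and the carbonyl oxygen make up an isocyanate group with two double bonds in a row. The acetyl group is drawn unchanged on C13. At the transition state of the second reaction the reacting atoms form a ring of four atoms.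

B: Compare the oxygen atoms that change partners.

A: In both drawings an oxygen gives up one bond. In the first reaction the hydroxyl oxygen gives up a hydrogen and takes no new partner; in the second reaction the ring oxygen trades the carbonyl carbon for the acetyl-bearing carbon. The first reaction makes a ring of four atoms from a chain, the second reaction a ring of three atoms out of a ring of five. The first product is drawn with two formal charges, the second with none. The first molecule holds two nitrogens and one oxygen, the second one nitrogen and three oxygens.

B: Count the bonds to hydrogen group by group.

A: The open chain has three on the vinyl group, two on the terminal methylene group, three on the methyl group, one on the methylamino nitrogen and one on the hydroxyl oxygen. The five-membered ring compound has three on the acetyl methyl group and two on the ring methylene group, and both groups are drawn unchanged in the product. With the moving atoms sorted, in the first reaction a hydrogen is among the atoms whose bonds form or break, in the second reaction none is; both start from one molecule and end as one.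

B: What does each ring closure cost?

A: The level is ωB97M-V/def2-TZVP on geometries from B3LYP-D3(BJ)/def2-SVP in the gas phase throughout; each barrier is counted from the minimum at the reactant end of the path. Zero-point and thermal terms come from a frequency calculation at B3LYP-D3(BJ)/def2-SVP, at 298.15 K. From electronic energy to free energy, the first reaction's barrier in kcal/mol reads 66.1 (electronic energy), 63.2 (zero-point energy added), 62.2 (enthalpy), 64.6 (free energy, harmonic, 1 atm), 64.4 (free energy, low modes after Grimme, 1 M). The barrier of the second reaction, kind by kind, in kcal/mol: 67.0 (electronic energy), 64.9 (with zero-point energy), 65.1 (enthalpy), 64.7 (free energy, harmonic, 1 atm), 64.8 (free energy, low modes after Grimme, 1 M). Moving the standard state from 1 atm to 1 M leaves both free-energy barriers as they are: in each reaction one species goes in and one saddle point comes out. The low modes' treatment after Grimme moves the first reaction's barrier by -0.2 and the second's by +0.1 kcal/mol in the last step, apart from the standard state.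

B: Go to the hydroxyl hydrogen of the chain and the five carbon-bound hydrogens of the ring.

A: For the two ring closures, zero-point energy shifts the first reaction's barrier by -2.9 and the second reaction's by -2.1 kcal/mol; 0.8 kcal/mol lies between the two steps, and the lower one is the first reaction's.

B: O4-H4 breaks; look at the stretches of the bonds to hydrogen.

A: Bond by bond to hydrogen, above 2,500 cm-1 the first reaction has ten modes in the reactant and nine at the saddle point, the second five and five; in both the first count equals the number of bonds to hydrogen atoms. Weighed against everything else in each molecule, the modes above 2,500 cm-1 move the first reaction's barrier by -5.7 and the second's by 0.0 kcal/mol: the first reaction's part is the lower by 5.7 kcal/mol; all other modes together move the first's by +2.8 and the second's by -2.1 kcal/mol.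

B: Put the hydrogen shift and the oxygen shift beside other pairs of their sort.

A: As in 79 of 100 pairs of this kind, the reaction with a hydrogen among the atoms whose bonds form or break has the lower zero-point step. The modes above 2,500 cm-1 are the stretches of the bonds to hydrogen; in the first reaction the one such bond that breaks has no stretch of that kind at the saddle point: it has become the motion over the barrier, which carries no zero-point energy: so the first reaction's barrier with zero-point energy falls.

B: Place the hydrogen that goes from the hydroxyl oxygen to the vinyl carbon among its own family.

A: Among the 107 reactions from one molecule, where a hydrogen goes from oxygen to carbon, the zero-point step has a median of -4.3 and its first and last tenth at -5.5 and -3.0 kcal/mol: the first reaction's, -2.9 kcal/mol, lies above the last. For the acetyl-bearing ring, -2.1 kcal/mol is the second reaction's zero-point step; the 2,894 reactions from one molecule with no hydrogen among the atoms whose bonds form or break, whose changing bonds close a ring of four, have a median of -1.9, with the first tenth at -3.3 and the last at -0.8 kcal/mol: it lies between the two tenths.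

B: End with the chain closure set against the ring contraction.

A: Across the pair, counted as the first reaction's barrier less the second's, the gap is -0.9 kcal/mol in electronic energy and -0.4 kcal/mol in free energy (low modes after Grimme, 1 M): it has moved by no more than 1.0 kcal/mol.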